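The ring in which the bonds change has five atoms at the transition state of this reaction: `COc1cccc(/[C:4](C)=[S+:9]/[O-:1])c1.FC(F)(F)[C:8]#[CH:7]>>COc1cccc([C@:4]2(C)[S:9][O:1][C:8](C(F)(F)F)=[CH:7]2)c1`. Two molecules go in. `COc1cccc(/[C:4](C)=[S+:9]/[O-:1])c1` is the sulfur compound: C4 carries a methyl group and an aryl ring with a methoxy group in the meta position, and C4 is double-bonded to S9. S9 bears a positive formal charge and is joined to O1, which bears a negative one. `[CH:7]#[C:8]C(F)(F)F` is a terminal alkyne: C7 carries the single hydrogen, C8 carries the trifluoromethyl group, and a triple bond joins them.

Now follow the atoms round the ring. C4 is one end of the sulfur compound and O1 is the other, with S9 between them. C7 and C8 are the two ends of the alkyne. The labels on the product say which end goes to which: the new bond C4-C7 forms at the carbon with the hydrogen, and the new bond O1-C8 forms at the carbon with the trifluoromethyl group. Both bonds form in the same step. C4-S9 drops to a single bond, and C7-C8 drops to a double bond. S9-O1 is drawn as a single bond on both sides.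

The product carries no formal charges: `COc1cccc([C@@:4]2(C)[CH:7]=[C:8](C(F)(F)F)[O:1][S:9]2)c1`. Its ring runs from C4 to S9, O1, C8, C7 and back to C4, five atoms, with the double bond between C7 and C8. C4 now holds four different groups, the methyl group, the aryl ring, S9 and C7, so it is a stereocentre. How high is the pass that leads to this ring?

No structure was relaxed in a solvent: each number there rests on single points at the gas-phase geometries and is set against the gas phase; energies are electronic, at B3LYP-D3(BJ)/def2-SVP, the barrier counted from the complex of the two partners; 0.5 kcal/mol or less counts as about the same. The calculation gives the step a barrier of 16.1 kcal/mol in the gas phase. The trifluoromethyl group stands on C8 in the alkyne and in the product. With the conductor-like model, acetonitrile raises the barrier by 1.6 kcal/mol; toluene raises it by 0.9 kcal/mol. The aryl ring and the methyl group stand on C4 on both sides of the arrow. With SMD, acetonitrile raises the barrier by 1.1 kcal/mol; toluene raises it by 0.4 kcal/mol: the second counts as about the same as in the gas phase. Which of the two continuum models is used, the conductor-like one or SMD, moves the barrier by no more than 0.5 kcal/mol for either solvent. S9 is bonded to C4 and O1 in the product. The charges are IAO charges. The labelled atoms are C4, S9, O1, C7 and C8, the atoms of the ring drawn in the product: C4-C7 and O1-C8 form, C4-S9 drops to a single bond and C7-C8 drops to a double bond. Signs aside, the labelled atoms bear 0.37 e less charge at the transition state than at the reactant end of the path. Of every 100 steps computed alike whose labelled atoms bear over 0.10 e less charge, signs aside, at the transition state, acetonitrile in the conductor-like model lowers the barrier in 31, leaves it about the same in 35 and raises it in 34: this step is one of the 34 with the higher barrier; in SMD acetonitrile raises this step's barrier.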